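I start from the step as drawn: `CO[C@@H:7](C)[CH2:5][O:1][CH:9]=[O:2]>>CO[C:7](C)=[CH2:5].[O:1]=[CH:9][OH:2]`. C7 carries a methoxy group, a methyl group and H7. C5 is a methylene group bonded to C7, and it carries O1. O1 is the ester oxygen of a formate group. C9 is the formyl carbon, and O2 is its carbonyl oxygen. H7 sits on one carbon, and O1 sits on its neighbour.

What must change? H7-O2 forms. H7-C7 breaks. C5-O1 breaks. C7-C5 rises to a double bond. O1-C9 rises to a double bond. C9-O2 drops to a single bond. That leaves the enol ether `[CH2:5]=[C:7](C)OC` and formic acid `[O:1]=[CH:9][OH:2]`. The reacting atoms H7, C7, C5, O1, C9 and O2 form a ring of six atoms at the transition state. As drawn, from left to right, this step is an ester pyrolysis (syn elimination of an acid from a carboxylic or carbonic ester).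

What should I expect from these groups alone? From the structures one would expect one transition state and one continuous stage, with no shelf on the way. The forecaster reasoned, mistakenly, that positive character would develop at C7 as H7 leaves; in an ester pyrolysis it develops at the carbon that loses the ester oxygen, here C5. From that mistaken premise, the forecaster reasoned that the oxygen lone pair and the methyl group should stabilise that character at C7. The forecaster judged that these features should lower the barrier, though the cyclic arrangement would still cost energy. The forecaster guessed a number for the barrier from that balance. The forecaster reasoned that H7-C7 would change first, with H7-O2 forming as a direct consequence. The forecaster expected the transition state to sit midway, with H7 bridging between carbon and oxygen.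

Now the path. Here the level is B3LYP-D3(BJ)/def2-SVP in the gas phase, energies are told in electronic energy and a barrier is measured from the minimum at the reactant end of the path, save where something else is named. By bond order is meant the Wiberg bond order in the IAO basis.

Where does the transition state lie? 69% of the stretch of the path in which the bonds change lies before the transition state. For H7 and O1 I find that at 69% of the stretch of the path in which the bonds change, the electronic energy at B3LYP-D3(BJ)/def2-SVP in the gas phase is 51.1 kcal/mol above the minimum at the reactant end of the path, with H7-O2 at 1.35 Å (bond order 0.33), H7-C7 at 1.29 Å (0.48), C5-O1 at 2.04 Å (0.35).

How far have the three bonds come at the transition state? The blind forecast that the transition state would be central holds: at the transition state the three forming and breaking bonds stand, on average, at 51% of their change in bond order; under 40% counts as early and over 60% as late, so it is central; the per cent of the stretch measures something else, the place on the way.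

Do the bonds change together or one after the other? The blind forecast that H7-C7 would change before H7-O2 along the path stays open: the calculation does not settle it. The forecast that the path would run in one stage holds: the path runs in one stage.

How high is the barrier? It comes to a barrier of 56.5 kcal/mol above the minimum at the reactant end of the path, in electronic energy at ωB97M-V/def2-TZVP//B3LYP-D3(BJ)/def2-SVP in the gas phase. On the path itself I have a barrier of 51.1 kcal/mol above the minimum at the reactant end of the path, in electronic energy at B3LYP-D3(BJ)/def2-SVP in the gas phase. The blind forecast of 40.0 kcal/mol for the barrier in electronic energy above the minimum at the reactant end of the path at B3LYP-D3(BJ)/def2-SVP in the gas phase was 11.1 kcal/mol too low.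

Then I check H7 and O1 once more. At 99% of the stretch of the path in which the bonds change, the electronic energy at B3LYP-D3(BJ)/def2-SVP in the gas phase is 31.8 kcal/mol above the minimum at the reactant end of the path, with H7-O2 at 0.99 Å (bond order 0.75), H7-C7 at 1.81 Å (0.07), C5-O1 at 2.21 Å (0.07). From the point at 99% of that stretch the energy has 24.6 kcal/mol yet to fall to the minimum at the product end of the path. The calculation gives a 7.2 kcal/mol reaction energy between the minima at the two ends of the path, in electronic energy at B3LYP-D3(BJ)/def2-SVP in the gas phase.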